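At the reactant end of the path stand two molecules, with every bond as drawn on the left of this scheme: `[N-:2]=[N+:6]=[O:7].COc1cccc([C:8]#[C:9]C)c1>>COc1cccc(-[c:8]2[n:2][n:6][o:7][c:9]2C)c1`. The step drawn here, read from left to right, is a 1,3-dipolar cycloaddition of nitrous oxide to an alkyne. The nitrous oxide, `[N-:2]=[N+:6]=[O:7]`, is a chain of three atoms, with N6 in the middle carrying a formal positive charge, N2 at one end carrying a formal negative charge, and O7 at the other end. The alkyne, `COc1cccc([C:8]#[C:9]C)c1`, has its carbon-carbon triple bond between C8 and C9. C8 carries the benzene ring, which has a methoxy group meta to the alkyne unit, and C9 carries a methyl group.

Two bonds form in the step as drawn. O7-C9 forms between the oxygen end of the chain and the methyl-bearing carbon, and N2-C8 forms between the nitrogen end and the aryl-bearing carbon. The product, `COc1cccc(-[c:8]2[n:2][n:6][o:7][c:9]2C)c1`, has a five-membered ring that runs C8, N2, N6, O7, C9. The bonds C9-C8, N6-N2 and O7-N6 lie in that ring as well. No hydrogen moves and no atom leaves, and the methoxy and methyl groups stand in the product as they stand in the alkyne. The formal charges of the left side are gone from the drawing on the right.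

Two conventions apply from here on. Unless the sentence names something else, read every energy as electronic energy at B3LYP-D3(BJ)/def2-SVP in the gas phase and every barrier as measured from the complex of the two partners. By bond order is meant the Wiberg bond order in the IAO basis, by charge the IAO charge.

The pairs to watch are O7 with C9 and N2 with C8. What lengths and bond orders does the calculation give for them at a point on the climb, and what energy? 24% into the stretch of the path in which the bonds change, the electronic energy at B3LYP-D3(BJ)/def2-SVP in the gas phase stands at 28.4 kcal/mol above the complex of the two partners; O7-C9 is 2.24 Å long (bond order 0.19), N2-C8 is 2.16 Å long (0.26).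

Where does the transition state lie? The transition state lies at 31% of the stretch of the path in which the bonds change. How high does it stand? In the calculation, the climb to that point amounts to a 29.1 kcal/mol barrier above the complex of the two partners, in electronic energy at B3LYP-D3(BJ)/def2-SVP in the gas phase. Beside it the calculation also places a 33.1 kcal/mol barrier above the complex of the two partners, in electronic energy at ωB97M-V/def2-TZVP//B3LYP-D3(BJ)/def2-SVP in the gas phase. How far have the bond changes come there? Judged by how far the bond changes have come at the transition state, 25% on average (under 40% early, over 60% late), the transition state is early; the per cent of the stretch says where it lies on the way, which is another measure.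

Beyond the transition state, the atoms to look at are the same four: O7, C9, N2 and C8. 98% into the stretch of the path in which the bonds change, the electronic energy at B3LYP-D3(BJ)/def2-SVP in the gas phase stands at 29.7 kcal/mol below the complex of the two partners; O7-C9 is 1.41 Å long (bond order 1.08), N2-C8 is 1.43 Å long (1.17). From the point at 98% of that stretch the energy has 10.4 kcal/mol yet to fall to the minimum at the product end of the path. For the step as drawn, the calculation arrives at a -40.1 kcal/mol reaction energy between the minima at the two ends of the path, in electronic energy at B3LYP-D3(BJ)/def2-SVP in the gas phase.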